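Question: for the loss of ethane from `CCCN=C=N`, how high is the barrier at each of the levels applied to the optimised structures, and how does the number move when the level changes?

Answer. The reaction with its labels is `C[CH2:1][CH2:5][N:3]=C=N>>C[CH3:1].N=C=[N+:3]=[CH-:5]`. In the reactant `C[CH2:1][CH2:5][N:3]=C=N`, C5 is a methylene carbon that carries H5, a further hydrogen, the ethyl carbon C1 and the nitrogen N3. N3 opens a cumulated chain: it is doubly bonded to a carbon that is in turn doubly bonded to a terminal nitrogen bearing one hydrogen. C1 is itself a methylene carbon with a methyl group on its other side. The products are ethane, `C[CH3:1]`, and the fragment `N=C=[N+:3]=[CH-:5]`, in which C5 keeps one hydrogen and is drawn with a negative formal charge next to a positively charged N3.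

From these drawings the bond changes can be read. C1-C5 breaks, which frees the ethyl group. C5-H5 breaks, and C1-H5 forms, so the hydrogen that C5 gives up ends on the departing carbon and completes ethane. C5-N3 rises to a double bond. The three reacting atoms C1, C5 and H5 form a ring of three atoms at the saddle point. The saddle point and the minima on both sides of it were optimised at B3LYP-D3(BJ)/def2-SVP; every other level is a single point on those structures.

What does it cost to cut two bonds at one carbon while one new bond forms? How does the answer depend on the level? By convention, energies are given in electronic energy at B3LYP-D3(BJ)/def2-SVP in the gas phase, unless something else is named, and a barrier is counted from the minimum at the reactant end of the path.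

The calculation finds that, with the saddle point and the minima on both sides kept as optimised at B3LYP-D3(BJ)/def2-SVP, the barrier in electronic energy above the minimum at the reactant end of the path in the gas phase comes to 98.7 kcal/mol at B3LYP/def2-SVP, 100.4 kcal/mol at M06-2X/def2-TZVP and 98.8 kcal/mol at B3LYP-D3(BJ)/def2-SVP.

The reaction energies come next, in the same order of levels. The calculation gives a reaction energy of 68.2 kcal/mol in electronic energy between the minima at the two ends of the path at B3LYP/def2-SVP//B3LYP-D3(BJ)/def2-SVP in the gas phase. The second functional gives a reaction energy of 72.5 kcal/mol in electronic energy between the minima at the two ends of the path at M06-2X/def2-TZVP//B3LYP-D3(BJ)/def2-SVP in the gas phase. The level of the optimisation gives a reaction energy of 69.4 kcal/mol in electronic energy between the minima at the two ends of the path at B3LYP-D3(BJ)/def2-SVP in the gas phase.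

Now the shifts of the barrier against the level of the optimisation. According to the calculation, going from B3LYP-D3(BJ)/def2-SVP to B3LYP/def2-SVP//B3LYP-D3(BJ)/def2-SVP, in electronic energy in the gas phase, moves the barrier, counted from the minimum at the reactant end of the path, by 0.1 kcal/mol, which counts as about the same. For the other functional, going from B3LYP-D3(BJ)/def2-SVP to M06-2X/def2-TZVP//B3LYP-D3(BJ)/def2-SVP, in electronic energy in the gas phase, raises the barrier, counted from the minimum at the reactant end of the path, by 1.6 kcal/mol.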